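Looking at `[F:2][C:9][F:6].CCO[C:3]#[C:8]CC>>CCO[C:3]1=[C:8](CC)[C@:9]1([F:2])[F:6]`, the bonds I have to make are C9-C8 and C9-C3, and the one I have to cut back is C8-C3, from triple to double. As drawn, from left to right, this step is an addition of a singlet carbene to an alkyne (a cyclopropene forms). On the left stand two molecules. One is `[F:2][C:9][F:6]`, difluorocarbene: C9 carries F2 and F6 and has no other partner, a carbon with two bonds and no formal charge. The other, `CC[C:8]#[C:3]OCC`, is an alkyne with a group on each end of its triple bond: C3 bears an ethoxy group, tied through oxygen, and C8 bears an ethyl group, tied through carbon. Neither alkyne carbon carries a hydrogen. On the right stands one molecule, `CCO[C:3]1=[C:8](CC)[C:9]1([F:2])[F:6]`. It holds a three-membered ring. Its ring atoms are C3, C8 and C9, and the double bond of the ring is C8-C3. C9, which had two bonds, now has four: to F2, F6, C8 and C3. No atom leaves either molecule, and no bond is gone outright from the drawing. The energies are electronic, in the gas phase; reaction energies are differences between the separate, relaxed molecules of the two sides; one set of geometries, optimised at B3LYP-D3(BJ)/def2-SVP, serves both levels. At B3LYP-D3(BJ)/def2-SVP this step's reaction energy is -65.3 kcal/mol; at ωB97M-V/def2-TZVP it is -59.4 kcal/mol: a shift of +5.9 kcal/mol. In this class, with 239 steps counted, shifts run from +5.0 kcal/mol to +7.3 kcal/mol in eight cases of ten, with a median of +6.1 kcal/mol; this step is among those counted and lies inside that span. As to a further step of the class, the reaction energy at ωB97M-V/def2-TZVP is estimated as the one at B3LYP-D3(BJ)/def2-SVP plus 6.1 kcal/mol, give or take 1.2 kcal/mol, that span's farthest reach from its median; the margin is on the shift between the two levels alone, not on how accurate either level is. Applied to this step, the rule turns -65.3 kcal/mol into -59.2 kcal/mol (plus 6.1 kcal/mol); at ωB97M-V/def2-TZVP the calculation gives -59.4 kcal/mol, a gap of 0.2 kcal/mol, inside the margin.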